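In `Cc1ccc([C:2]2=[C:5](C#N)[C@H:8]3O[C@@H:9]2[CH:3]=[CH:6]3)cc1>>Cc1ccc(-[c:2]2[c:5](C#N)[cH:8]o[cH:9]2)cc1.[CH:6]#[CH:3]`, a para-methylphenyl group sits on C2 and a cyano group sits on C5, and these two carbons are joined by a double bond as drawn. The step drawn here, read from left to right, is a retro-Diels-Alder loss of an alkyne from a 7-oxanorbornadiene to a furan.

The reactant has a bicyclic skeleton with two bridgehead carbons, C8 and C9, each bearing one hydrogen. Three bridges link them: one oxygen atom, the substituted pair C5 and C2, and the pair C6 and C3, whose carbons each bear one hydrogen and are joined by the second double bond of the molecule. C8 is bonded to the oxygen, to C5 and to C6; C9 is bonded to the oxygen, to C2 and to C3. The cyano group therefore stands next to C8, and the aryl ring stands next to C9. The oxygen bridge and the substituted pair, with C8 and C9, make up one five-membered ring. The oxygen bridge and the pair C6 and C3 make up a second. The four bridge carbons and the two bridgeheads make up a six-membered ring that holds both double bonds.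

Two bonds break, C8-C6 and C9-C3, and no new bond between separate atoms forms. The remaining changes are changes of order within the skeleton. C8-C5 rises to a double bond, C2-C9 rises to a double bond, and C5-C2 drops to a single bond. C3-C6, a double bond in the reactant, becomes a triple bond. The two carbon-oxygen bonds stay in place, and the cyano group and the aryl ring keep their bonds.

The new ring is a furan, with hydrogen on C8 and C9 and its two substituents on adjacent carbons, and the departing fragment is ethyne. B3LYP-D3(BJ)/def2-SVP for energies, geometries and harmonic frequencies alike, an ideal gas at 298.15 K and 1 atm; in this class one molecule passes through the saddle point, and barriers count from the reactant at its lowest located minimum. The Gibbs free energy of activation is the electronic barrier plus the changes in zero-point energy and thermal enthalpy, plus the entropy term, which is minus the temperature times the change in entropy. 40.1 kcal/mol in electronic energy, 35.2 kcal/mol in free energy: a correction of -4.9 kcal/mol. One molecule keeps its translation and nearly all its rotation: the entropy term alone comes to -2.1 kcal/mol. Over 196 counted reactions of the class: a median of -3.8 kcal/mol, -4.4 kcal/mol to -3.0 kcal/mol for four in five; here it lies under that range. For a further reaction of the class: its electronic barrier less 3.8 kcal/mol, margin 0.8 kcal/mol: enough in at least four of five counted reactions. 40.1 kcal/mol less 3.8 kcal/mol leaves 36.3 kcal/mol; computed: 35.2 kcal/mol; the gap, 1.1 kcal/mol, lies outside the margin.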